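Read the groups at the reacting atoms straight off the drawing: `FC(F)(F)c1cccc([C:4]#[N+:7][N-:1][C:5](c2ccccc2)=[O:3])c1>>FC(F)(F)c1cccc(-[c:4]2[o:3][c:5](-c3ccccc3)[n:1][n:7]2)c1`. As drawn, from left to right, this step is a ring closure of an N-acyl nitrile imine to a 1,3,4-oxadiazole.

What do you find on C4, on the left? A benzene ring that carries a trifluoromethyl group meta to C4, and on the other side of C4 a triple bond to N7. N7 bears the formal plus charge, and its neighbour N1 bears the formal minus charge. And beyond N1? N1 is bonded to C5, the carbon of a benzoyl group: C5 bears an unsubstituted phenyl ring and a double bond to O3. The reactant is an open chain, then, and you can read its backbone as C4, N7, N1, C5, O3, five atoms in a row with C4 and O3 as its two ends.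

What stands on the right? The product is a neutral molecule with no formal charges. It holds one five-membered ring, and that ring carries two substituents: the trifluoromethylphenyl group on C4 and the phenyl group on C5. Inside the ring, O3 has C4 and C5 as its neighbours, and the two nitrogens are bonded to each other.

Which bond is new? C4-O3 forms, and it joins the two ends of the chain. Which bond breaks? None, as drawn. What changes its drawn order? C4-N7 is a triple bond on the left and a double bond on the right. C5-O3 drops to a single bond. N1-C5 rises to a double bond.

A reaction energy is the difference between the reactant and the product, each at its lowest located minimum; electronic energies in the gas phase are used throughout; the geometries come from B3LYP-D3(BJ)/def2-SVP and stay the same at both levels. For this step the calculation gives a reaction energy of -33.2 kcal/mol at B3LYP-D3(BJ)/def2-SVP and of -32.4 kcal/mol at B3LYP-D3(BJ)/def2-TZVP, a shift of +0.8 kcal/mol. Among the 134 steps counted for this class, the median shift is +0.9 kcal/mol and eight of ten fall between +0.1 kcal/mol and +1.4 kcal/mol; among those counted, this step lies inside that span. With a further step of this class in hand, its reaction energy at B3LYP-D3(BJ)/def2-SVP plus 0.9 kcal/mol stands for the one at B3LYP-D3(BJ)/def2-TZVP; the margin is 0.8 kcal/mol, as far as that span reaches from the median; such a margin covers the move from one level to the other and says nothing of the error left at the second. For this step the rule yields -33.2 kcal/mol plus 0.9 kcal/mol, that is -32.3 kcal/mol, where B3LYP-D3(BJ)/def2-TZVP gives -32.4 kcal/mol; 0.1 kcal/mol apart, inside the margin. This step's reaction energy is better taken from ωB97M-V/def2-TZVP, which on the same geometries gives -42.2 kcal/mol.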